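Start with what sits on the reacting atoms in `O=[C:4]1[CH2:6][CH:7]=[C:5](F)[C@@H:1](c2ccccc2)[O:3]1`. C1 carries a phenyl group and a hydrogen, is bonded to the ring oxygen O3 and to C5, and is the one stereocentre of the molecule. C5 carries a fluorine and is double-bonded to C7, which carries one hydrogen. C6 is a methylene group between C7 and the carbonyl carbon C4, and C4 carries its carbonyl oxygen as well as O3. The ring has six atoms: C4, C6, C7, C5, C1 and O3, with an ester group built into it. The whole step as drawn is `O=[C:4]1[CH2:6][CH:7]=[C:5](F)[C@@H:1](c2ccccc2)[O:3]1>>O=[C:4]=[O:3].F/[C:5]([CH:7]=[CH2:6])=[CH:1]\c1ccccc1`. The step drawn here, read from left to right, is a retro-hetero-Diels-Alder loss of carbon dioxide from a 3,6-dihydro-2-pyranone to a diene.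

Two ring bonds are lost: C6-C4 breaks and C1-O3 breaks. The fragment that leaves is C4 with its two oxygens. O3-C4 rises to a double bond, which gives `O=[C:4]=[O:3]`, carbon dioxide, with C4 now bearing two doubly bonded oxygens. The other fragment holds the four carbons C6, C7, C5 and C1 in an open chain. C5-C1 rises to a double bond, C6-C7 rises to a double bond, and C7-C5 drops to a single bond, which gives `[CH2:6]=[CH:7]/[C:5](F)=[CH:1]/c1ccccc1`. In this diene C6 is a methylene end, C7 bears one hydrogen, C5 bears the fluorine, and C1 bears the phenyl group and a hydrogen. The ring and the stereocentre at C1 are gone.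

Electronic energies in the gas phase, barriers from the reactant at its lowest located minimum; both levels on geometries from B3LYP-D3(BJ)/def2-SVP. At M06-2X/def2-TZVP this step's barrier is 42.2 kcal/mol, at ωB97M-V/def2-TZVP 41.0 kcal/mol: a move by -1.2 kcal/mol. The 476 steps of its class computed alike show -1.4 kcal/mol in the median for that change, eight of ten between -1.8 kcal/mol and -0.9 kcal/mol: this step lies inside that span. Add the class's median to a barrier at M06-2X/def2-TZVP: in eight of ten or more of these steps the sum lay within 0.5 kcal/mol of the barrier at ωB97M-V/def2-TZVP; on a next step of the class allow for as much. For this step the sum is 40.8 kcal/mol and the barrier at ωB97M-V/def2-TZVP 41.0 kcal/mol: 0.2 kcal/mol apart, within the allowance.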